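`C/[N:9]=[N+:3](\C)[N-:6]C.FC(F)[C:2]#[CH:5]>>C[N:9]1[N:3](C)[N:6](C)[C:2](C(F)F)=[CH:5]1`

`C/[N:9]=[N+:3](\C)[N-:6]C(=O)C(F)(F)F.FC(F)[C:2]#[CH:5]>>C[N:9]1[N:3](C)[N:6](C(=O)C(F)(F)F)[C:2](C(F)F)=[CH:5]1`

One class holds both reactions shown: taken from left to right as drawn, either one is a 1,3-dipolar cycloaddition of an azimine to an alkyne.

Both reactions share the alkyne on the left-hand side, with a difluoromethyl group on C2 and a hydrogen on the terminal carbon C5. Both also share the nitrogen chain N9, N3, N6 of the azimine beside it, with a methyl group on N9, a methyl group on N3, a formal positive charge on N3 and a formal negative charge on N6. Each left-hand side thus holds two separate molecules, and each right-hand side holds one molecule with a ring of five atoms, running N9, N3, N6, C2, C5 and back to N9. The right-hand side has two bonds that the left-hand side lacks: N9-C5 and N6-C2 form, and these close the ring. No pair of atoms bonded on the left stands unbonded on the right. N9-N3 drops to a single bond, C5-C2 is a triple bond on the left and a double bond on the right, and the formal charges on N3 and N6 are absent from the right-hand side. The one group that is changed is the substituent on N6: a methyl group in the methyl member, and in the trifluoroacetyl member a trifluoroacetyl group bonded through its carbonyl carbon. On the left-hand side this group sits directly on N6, the end of the chain and an atom whose bonds change. On the right-hand side it sits on N6 as well, now a ring atom bonded to C2.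

The level B3LYP-D3(BJ)/def2-SVP and the gas phase are common to the four reaction energies; reactants and products keep the structures optimised at B3LYP-D3(BJ)/def2-SVP, where their harmonic frequencies are computed as well; two reaction energies within 1.0 kcal/mol of each other are too close to call; otherwise the more negative one is named as the lower; either member's reaction energy is a difference between the separate, relaxed molecules of the two sides: right-hand side less left-hand side; the conditions behind a free energy are an ideal gas at 1 atm for each molecule, and 298.15 K; both reactions join two molecules into one; the entropy lost with the free motion of two molecules enters only the free energy, with a plus sign.

In electronic energy the methyl member shows a reaction energy of -59.8 kcal/mol, the trifluoroacetyl member one of -69.6 kcal/mol: the trifluoroacetyl member is lower in reaction energy by 9.8 kcal/mol.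

The reaction energies in free energy are -42.6 kcal/mol (the methyl member) and -50.8 kcal/mol (the trifluoroacetyl member), so that the trifluoroacetyl member lies 8.2 kcal/mol lower.

The trifluoroacetyl member's reaction energy less the methyl member's equals the energy of an exchange on paper, in which the trifluoroacetyl member's reaction runs forwards and the methyl member's backwards.

The step from electronic energy to free energy changes the reaction energy of the methyl member by +17.2 kcal/mol and that of the trifluoroacetyl member by +18.8 kcal/mol; with its sign, the difference is -9.8 kcal/mol before and -8.2 kcal/mol after the change, 1.6 kcal/mol apart.

From 377 reactions of this class 570 pairs were formed and counted: one reaction energy shifts by 17.1 kcal/mol and a pair's difference by 0.7 kcal/mol (median sizes); in eight pairs out of ten the difference changes by 1.3 kcal/mol at most; a lower member can be named in electronic energy in 447 pairs: in free energy the same member is lower in 418, the other in 1, and the call is too close in 28; that count includes this pair.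

If a further pair from the class is to be judged, estimate the difference in free energy by the one in electronic energy; eight times out of ten the two lie within 1.3 kcal/mol; the lower member stays the lower in 418 of 447 pairs that can be ranked; single reaction energies are shifted at least twice as much, 17.1 kcal/mol against 0.7 kcal/mol in the median; the counts compare one setting with the other and give no verdict on the harmonic treatment.

The rule, applied to this pair, misses by 1.6 kcal/mol, outside the 1.3 kcal/mol allowed; the ranking is the same both times: the trifluoroacetyl member lies lower in electronic energy and in free energy.

How often such an estimate holds was counted on some computed cases of the class; for further cases it may hold less often.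

With the geometries unchanged, a better level, ωB97M-V/def2-TZVP, gives electronic reaction energies of -58.4 kcal/mol for the methyl member and -65.8 kcal/mol for the trifluoroacetyl member.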